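Let us put the step on the board: `c1co[c:5]([C:8](=[O:4])[N-:2][Cl:7])n1>>c1co[c:5]([N:2]=[C:8]=[O:4])n1.[Cl-:7]`. C5-N2 has to form, C5-C8 has to break, and N2-Cl7 has to break. We take the left side atom by atom. The ring is five-membered, with one oxygen and one nitrogen, and both sides of the arrow draw it alike. C5 is the ring carbon between those two heteroatoms, and it carries C8. C8 bears O4 and N2, and N2 bears Cl7 and the formal negative charge. On the right, C5 holds N2 and has lost C8, and the negative charge stands on the free chloride ion, Cl7. C8-N2 rises to a double bond. The right side draws a chain of N2, C8 and O4 joined by two double bonds, attached to the ring through N2.

The step drawn here, read from left to right, is a Hofmann rearrangement of an N-haloamide anion to an isocyanate and a halide ion.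

Between these two ends lies a saddle point, and we want to talk about its height. How high is it? From which structure do we start the count? Does the number stay put when we change the method on fixed structures? And what happens when we change the surrounding continuum?

To talk about a height at all, we fix our terms: unless something else is named, an energy here is an electronic energy at ωB97M-V/def2-TZVP on geometries from B3LYP-D3(BJ)/ma-def2-SVP (with p functions on hydrogen) in a conductor-like polarizable continuum model of water, and a barrier is counted from the reactant at its lowest located minimum; the geometries were optimised in that medium too. For this saddle point the calculation gives a barrier in electronic energy above the reactant at its lowest located minimum at ωB97M-V/def2-TZVP//B3LYP-D3(BJ)/ma-def2-SVP (with p functions on hydrogen) in a conductor-like polarizable continuum model of water that comes to 27.4 kcal/mol.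

Now the starting point. The path has a minimum of its own at its reactant end, and that minimum offers a second place to begin. That second count yields a barrier in electronic energy above the minimum at the reactant end of the path at ωB97M-V/def2-TZVP//B3LYP-D3(BJ)/ma-def2-SVP (with p functions on hydrogen) in a conductor-like polarizable continuum model of water that comes to 27.1 kcal/mol.

Next we leave the structures alone and change only the method. Keeping the structures of the saddle point and of the minima on both sides as B3LYP-D3(BJ)/ma-def2-SVP (with p functions on hydrogen) gave them, the barrier in electronic energy above the reactant at its lowest located minimum in a conductor-like polarizable continuum model of water is 18.9 kcal/mol at B3LYP-D3(BJ)/ma-def2-SVP (with p functions on hydrogen), 20.6 kcal/mol at B3LYP-D3(BJ)/def2-TZVP, 27.6 kcal/mol at M06-2X/def2-TZVP and 27.4 kcal/mol at ωB97M-V/def2-TZVP.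

The surrounding continuum comes last, and we take its three versions one at a time. Going from the gas phase to a conductor-like polarizable continuum model of dichloromethane at B3LYP-D3(BJ)/ma-def2-SVP (with p functions on hydrogen), both on the geometries optimised in a conductor-like polarizable continuum model of water, in electronic energy, moves the barrier, counted from the reactant at its lowest located minimum, by 0.1 kcal/mol, which counts as about the same. Next on the board, going from the gas phase to a conductor-like polarizable continuum model of acetonitrile at B3LYP-D3(BJ)/ma-def2-SVP (with p functions on hydrogen), both on the geometries optimised in a conductor-like polarizable continuum model of water, in electronic energy, moves the barrier, counted from the reactant at its lowest located minimum, by 0.4 kcal/mol, which counts as about the same. And for the third, going from the gas phase to a conductor-like polarizable continuum model of water at B3LYP-D3(BJ)/ma-def2-SVP (with p functions on hydrogen), both on the geometries optimised in a conductor-like polarizable continuum model of water, in electronic energy, moves the barrier, counted from the reactant at its lowest located minimum, by 0.5 kcal/mol, which counts as about the same.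

Now we look at where the step leads. The step has a -35.6 kcal/mol reaction energy in electronic energy between the minima at the two ends of the path at ωB97M-V/def2-TZVP//B3LYP-D3(BJ)/ma-def2-SVP (with p functions on hydrogen) in a conductor-like polarizable continuum model of water. The same path shows a -43.4 kcal/mol reaction energy in electronic energy between the minima at the two ends of the path at B3LYP-D3(BJ)/ma-def2-SVP (with p functions on hydrogen) in a conductor-like polarizable continuum model of water.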